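On the left of `CC(=O)[CH:9]=[N+:7]=[N-:3].FC(F)[C:2]#[CH:8]>>CC(=O)[C@H:9]1[N:7]=[N:3][C:2](C(F)F)=[CH:8]1`, C9 carries an acetyl group and one hydrogen and is bonded to N7, and N3 stands at the end of that chain. C2 carries the difluoromethyl group, while C8 carries only its hydrogen at the end of the triple bond. The step drawn here, read from left to right, is a 1,3-dipolar cycloaddition of a diazo compound to an alkyne. Two bonds form, C9-C8 and N3-C2, and C9, N7, N3, C2 and C8 close a ring of five atoms. C9-N7 drops to a single bond, and C2-C8 drops from a triple to a double bond.

Before anyone quotes a barrier for this step, what has to be known? How high is the saddle point, in which kind of energy, and counted from where? Does one number deserve the name at all? What follows is electronic energy at ωB97M-V/def2-TZVP on geometries from B3LYP-D3(BJ)/def2-SVP in the gas phase wherever nothing else is named, with each barrier counted from the separated molecules. The climb to the saddle point comes out as a 15.1 kcal/mol barrier at ωB97M-V/def2-TZVP//B3LYP-D3(BJ)/def2-SVP in the gas phase, in electronic energy, above the separated molecules.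

Is that figure safe once the nuclei are allowed their vibrations? The calculation has a 16.0 kcal/mol barrier at ωB97M-V/def2-TZVP//B3LYP-D3(BJ)/def2-SVP in the gas phase, in electronic energy with zero-point energy, above the separated molecules. At B3LYP-D3(BJ)/def2-SVP in the gas phase, electronic energy with zero-point energy in place of electronic energy moves the barrier, counted from the separated molecules, by 0.9 kcal/mol, which counts as about the same.

The next kind of energy needs a definition. The enthalpy of activation is the heat content of the saddle point minus that of the starting molecules, with vibrational and thermal terms included. Here the molecule pair faces a 15.6 kcal/mol barrier at ωB97M-V/def2-TZVP//B3LYP-D3(BJ)/def2-SVP in the gas phase, in enthalpy, above the separated molecules. At B3LYP-D3(BJ)/def2-SVP in the gas phase, enthalpy in place of electronic energy moves the barrier, counted from the separated molecules, by 0.5 kcal/mol, which counts as about the same.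

What happens when the quantity asked for is free energy? The answer is a 28.1 kcal/mol barrier at ωB97M-V/def2-TZVP//B3LYP-D3(BJ)/def2-SVP in the gas phase, in free energy (harmonic, 1 atm), above the separated molecules. At B3LYP-D3(BJ)/def2-SVP in the gas phase, free energy (harmonic, 1 atm) in place of electronic energy raises the barrier, counted from the separated molecules, by 13.0 kcal/mol. Does the treatment of the low modes matter? With those modes handled after Grimme, the step has a 29.1 kcal/mol barrier at ωB97M-V/def2-TZVP//B3LYP-D3(BJ)/def2-SVP in the gas phase, in free energy (low modes after Grimme, 1 atm), above the separated molecules. And what of the standard state? The harmonic treatment then stands at a 26.2 kcal/mol barrier at ωB97M-V/def2-TZVP//B3LYP-D3(BJ)/def2-SVP in the gas phase, in free energy (harmonic, 1 M), above the separated molecules. The treatment after Grimme stands at a 27.2 kcal/mol barrier at ωB97M-V/def2-TZVP//B3LYP-D3(BJ)/def2-SVP in the gas phase, in free energy (low modes after Grimme, 1 M), above the separated molecules.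

One assumption remains to be examined: the zero itself. What becomes of the number when that zero moves? In electronic energy the calculation finds a 19.4 kcal/mol barrier at ωB97M-V/def2-TZVP//B3LYP-D3(BJ)/def2-SVP in the gas phase, in electronic energy, above the complex of the two partners. In free energy the same saddle point stands at a 21.9 kcal/mol barrier at ωB97M-V/def2-TZVP//B3LYP-D3(BJ)/def2-SVP in the gas phase, in free energy (harmonic, 1 atm), above the complex of the two partners.

How far apart do the two zeros lie? Counted from the complex of the two partners the barrier in electronic energy at B3LYP-D3(BJ)/def2-SVP in the gas phase is 6.6 kcal/mol higher than counted from the separated molecules. One caution: in a basis of this size each partner borrows the other's basis functions once the two are close, which lowers the complex and the transition state by a few kcal/mol against the separated molecules (basis-set superposition).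

Where does the step lead? The path ends with a -47.8 kcal/mol reaction energy at ωB97M-V/def2-TZVP//B3LYP-D3(BJ)/def2-SVP in the gas phase, in electronic energy, between the minima at the two ends of the path. The geometry method gives a -43.0 kcal/mol reaction energy at B3LYP-D3(BJ)/def2-SVP in the gas phase, in electronic energy, between the minima at the two ends of the path.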